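Let us put on the board what the forecaster could see, and what not. It had the two structures, the list of bonds that change, the level and the medium. It had no number from the calculation.

The reactant is `C/[N:3]=[C:4](O)\[C:2](C)=[CH:5]\N`. We read a chain of four reacting atoms: N3, C4, C2, C5. N3 carries a methyl group, C4 a hydroxyl group, C2 a methyl group, C5 an amino group. The product is `C[N:3]1[C:4](O)=[C:2](C)[CH:5]1N`, a ring of four atoms. Going from one drawing to the other, C5-N3 forms. C4-N3 drops to a single bond. C2-C5 drops to a single bond. C4-C2 rises to a double bond. No bond of the drawing breaks outright.

Now the forecast. The forecaster reasoned that this is a thermal closure of a four-electron chain, and that its cost would lie in twisting the two ends toward each other and in building a small ring with a double bond inside it. It reasoned that the product should lie above the reactant, so the transition state should look like the product. For the forming bond it expected a length somewhat below that of all-carbon closures, because it thought that a carbon-nitrogen bond is the shorter kind and that the lone pair on N3 would allow overlap at long range. On the barrier, the forecaster argued that the amino group on C5 and the hydroxyl group on C4 would polarize the chain and that this would take something off a purely pericyclic cost. The forecaster judged that the two methyl groups would matter little.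

We turn to the calculation, and geometry comes ahead of energy. As for the course of the closure, the path runs in one stage. At the saddle point the calculation gives a C5-N3 distance of 2.16 Å at the transition state, and when the ring is closed it gives a C5-N3 distance of 1.56 Å at the product end of the path.

How far has the bonding moved at that point? A word on conventions: the charges are IAO charges and the bond orders are of Wiberg's kind, in the IAO basis, at B3LYP-D3(BJ)/def2-SVP. The calculation gives a C5-N3 bond order of 0.41 at the transition state, and C5-N3 stands at 45% of its change in bond order. Around the rest of the ring we find a C2-C5 bond order of 1.15, a C4-C2 bond order of 1.49 and a C4-N3 bond order of 1.24.

What about the polarization of the two ends? The calculation starts with C5 with a charge of 0.00 e at the reactant end of the path and N3 with a charge of -0.38 e. At the saddle point it gives C5 with a charge of 0.08 e at the transition state and N3 with a charge of -0.44 e.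

Now we need energies, and again the convention: the level is ωB97M-V/def2-TZVP//B3LYP-D3(BJ)/def2-SVP in the gas phase and the energies are given in electronic energy, unless something else is named; a barrier is counted from the minimum at the reactant end of the path. For the step as a whole the calculation gives a reaction energy of 24.0 kcal/mol in electronic energy between the minima at the two ends of the path at ωB97M-V/def2-TZVP//B3LYP-D3(BJ)/def2-SVP in the gas phase. For the height of the saddle point, on this one geometry the barrier in electronic energy above the minimum at the reactant end of the path in the gas phase comes to 43.8 kcal/mol at B3LYP-D3(BJ)/def2-SVP, 47.1 kcal/mol at M06-2X/def2-TZVP and 45.3 kcal/mol at ωB97M-V/def2-TZVP.

That leaves the three items, one by one. On the length of the forming bond: the blind forecast of 2.05 Å for C5-N3 at the transition state came out 0.11 Å too short, which counts as a hit. On the position of the saddle point along the path: the blind forecast that the transition state would be late does not hold: the transition state is central. On the barrier: the blind forecast of 38.0 kcal/mol for the barrier in electronic energy above the minimum at the reactant end of the path at ωB97M-V/def2-TZVP//B3LYP-D3(BJ)/def2-SVP in the gas phase came out 7.3 kcal/mol too low.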